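In `C=N[C:2]1=[N:7][C:5](=O)[CH2:3]O1>>C=N[C:2]1([N:7]=[C:5]=O)O[CH2:3]1`, the new bond C3-C2 has to form and C3-C5 has to break. Its class: steps of two public data sets, computed anew, in which bonds between the same elements form, break and change their order in the same pattern.

What is the starting molecule? It holds a five-membered ring of C2, N7, C5, C3 and one oxygen that carries no label. C2 is joined to N7 by a double bond and to the ring oxygen by a single bond. N7 is joined to C5 by a single bond. C5 is a carbonyl carbon: it bears an oxygen outside the ring on a double bond, and a single bond joins it to C3. C3 is a methylene carbon, and its other bond to a heavy atom runs to the ring oxygen.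

What else sits on the ring? Outside the ring, C2 bears a nitrogen, and that nitrogen is joined by a double bond to a terminal methylene carbon. This methyleneamino group carries no label, and no bond in it changes in the step.

What happens to the two bonds between C2, N7 and C5? C5-N7 rises to a double bond, and C2-N7 drops to a single bond.

How are the labelled atoms linked at the saddle point? There the reacting atoms C2, C3, C5 and N7 form a ring of four atoms.

What is new in the product? It holds a three-membered ring of C2, C3 and the oxygen. C2 bears N7 and the methyleneamino nitrogen outside that ring. N7 and C5 are part of an isocyanate group, in which C5 bears its oxygen on a double bond. C3 remains a methylene carbon.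

Geometries from B3LYP-D3(BJ)/def2-SVP; on them electronic energies in the gas phase, barriers from the minimum at the reactant end of the path. From B3LYP/def2-SVP to B3LYP-D3(BJ)/def2-SVP this step's barrier goes from 79.8 kcal/mol to 79.7 kcal/mol: by -0.1 kcal/mol. The 135 steps of its class computed alike show -0.6 kcal/mol in the median for that change, eight of ten between -1.4 kcal/mol and +0.3 kcal/mol: this step lies inside that span. The barrier at B3LYP/def2-SVP with the class's median added came within 0.9 kcal/mol of the barrier at B3LYP-D3(BJ)/def2-SVP in eight of ten or more of these steps: allow for as much on a next step of the class. On this step itself 79.8 kcal/mol with the median added gives 79.2 kcal/mol, 0.5 kcal/mol from the 79.7 kcal/mol at B3LYP-D3(BJ)/def2-SVP: within that allowance; taken as it is, the barrier at B3LYP/def2-SVP misses that at B3LYP-D3(BJ)/def2-SVP by 0.1 kcal/mol; this step is one of the 135 steps counted.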